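Exam question: what barrier and what reaction energy does the step `COC(=O)[C:5](C(C)=O)=[N+:3]=[N-:2].c1cc([C:6]#[CH:9])co1>>COC(=O)[C@@:5]1(C(C)=O)[N:3]=[N:2][CH:9]=[C:6]1c1ccoc1` have at each level of theory used, and by how much does each barrier differ from the one at the level of the optimised geometries?

At the saddle point the reacting atoms C5, N3, N2, C9 and C6 form a ring of five atoms. The step drawn here, read from left to right, is a 1,3-dipolar cycloaddition of a diazo compound to an alkyne. C5, the diazo carbon, bears the ester group and the acetyl group, and N2 is the terminal nitrogen of the diazo unit. C6 is the alkyne carbon that bears the furan ring, and C9 is the terminal alkyne carbon with its hydrogen. Two bonds form, C5-C6 and N2-C9. C5-N3 drops to a single bond, and the triple bond C6-C9 of the alkyne stands as a double bond in the product.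

The saddle point and the minima on both sides were optimised at B3LYP-D3(BJ)/def2-SVP, and every other level is a single point on those geometries. How high is the barrier at each level, and what does each level give for the reaction energy? For the energies, the level is B3LYP-D3(BJ)/def2-SVP in the gas phase, the energies are given in electronic energy and a barrier is counted from the separated molecules, unless something else is named.

The saddle point lies at a 19.4 kcal/mol barrier at B3LYP-D3(BJ)/def2-SVP in the gas phase, in electronic energy, above the separated molecules. With the other basis set, the step has a 17.4 kcal/mol barrier at B3LYP-D3(BJ)/6-31G(d)//B3LYP-D3(BJ)/def2-SVP in the gas phase, in electronic energy, above the separated molecules. With the other functional, the step has a 19.3 kcal/mol barrier at PBE0-D3(BJ)/def2-SVP//B3LYP-D3(BJ)/def2-SVP in the gas phase, in electronic energy, above the separated molecules.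

Now the reaction energies, with the levels in the same order. Going from the reactants to the product, the calculation finds a -41.4 kcal/mol reaction energy at B3LYP-D3(BJ)/def2-SVP in the gas phase, in electronic energy, between the separate, relaxed molecules of the two sides. With the other basis set, the step has a -44.4 kcal/mol reaction energy at B3LYP-D3(BJ)/6-31G(d)//B3LYP-D3(BJ)/def2-SVP in the gas phase, in electronic energy, between the separate, relaxed molecules of the two sides. With the other functional, the step has a -49.1 kcal/mol reaction energy at PBE0-D3(BJ)/def2-SVP//B3LYP-D3(BJ)/def2-SVP in the gas phase, in electronic energy, between the separate, relaxed molecules of the two sides.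

How far does each barrier lie from the one at the level of the geometries? Taking the basis set first, in electronic energy in the gas phase, the change from B3LYP-D3(BJ)/def2-SVP to B3LYP-D3(BJ)/6-31G(d)//B3LYP-D3(BJ)/def2-SVP lowers the barrier, counted from the separated molecules, by 2.0 kcal/mol. Then, for the other functional, in electronic energy in the gas phase, the change from B3LYP-D3(BJ)/def2-SVP to PBE0-D3(BJ)/def2-SVP//B3LYP-D3(BJ)/def2-SVP moves the barrier, counted from the separated molecules, by 0.1 kcal/mol: the two values count as about the same. Outside that comparison, ωB97M-V/def2-TZVP, which benchmarks usually find more accurate, gives this step a barrier of 26.7 kcal/mol and a reaction energy of -40.9 kcal/mol on the same geometries.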